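Start with the bonds you have to make and break, and read them off this drawing by their labels: `CC[C:7]([N-:3][N+:8]#[C:1]C)=[O:2]>>CC[c:7]1[n:3][n:8][c:1](C)[o:2]1`. As drawn, from left to right, this step is a ring closure of an N-acyl nitrile imine to a 1,3,4-oxadiazole.

Which bond is new? C1-O2 forms, joining the carbonyl oxygen to the carbon that carries the triple bond. Which bond is gone? None breaks, and no atom leaves, so you are looking at one molecule on each side.

On the left you have an open chain with a formal positive charge on N8 and a formal negative charge on N3. On the right you have an uncharged molecule with a five-membered ring, the oxadiazole.

What happens to the bonds already there? C7-O2 drops to a single bond. N3-C7 rises to a double bond in a Kekulé drawing of the ring. C1-N8 is drawn triple on the left and double in that same Kekulé drawing.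

And what sits at the two ends of the new ring? C1 bears a methyl group, and C7 bears an ethyl group.

The level is B3LYP-D3(BJ)/def2-SVP in the gas phase, for geometries and harmonic frequencies too; both reaction energies are taken between the reactant and the product, each at its lowest located minimum, the reactant side's energy being taken off the product side's; throughout this class one molecule becomes another. This step has an electronic reaction energy of -32.1 kcal/mol; with zero-point energy it stands at -29.9 kcal/mol: a correction of +2.2 kcal/mol. The correction is a change in zero-point energy, the energy that every vibration keeps even at absolute zero: no molecule is gained or lost here, so the correction reflects stiffer or softer vibrations, not more or fewer of them. Over all 14,077 computed steps in which one molecule becomes another, whatever their class, none larger than 26 non-hydrogen atoms, the median correction is 0.0 kcal/mol, four in five from -0.9 kcal/mol to +1.8 kcal/mol; so a step of no known class is estimated by its electronic reaction energy unchanged, with 1.8 kcal/mol as the margin. In this one class 134 steps are counted: median correction +1.6 kcal/mol, four fifths of them between +1.5 kcal/mol and +1.9 kcal/mol; this step lies over that range. The class's rule gives a further step's reaction energy with zero-point energy as its electronic reaction energy plus 1.6 kcal/mol, give or take 0.3 kcal/mol, as far as that range reaches from the median; both margins are on the correction between the two kinds of energy, neither on the level's own error. This step by the coarser rule: -32.1 kcal/mol unchanged, against -29.9 kcal/mol from the calculation, a gap of 2.2 kcal/mol, outside that rule's margin of 1.8 kcal/mol. The class's rule on this step: -32.1 kcal/mol plus 1.6 kcal/mol gives -30.5 kcal/mol, 0.6 kcal/mol from the computed -29.9 kcal/mol, outside the class's margin of 0.3 kcal/mol; the nearer estimate is the class's. This step's electronic reaction energy is better taken from ωB97M-V/def2-TZVP, which on the same geometries gives -40.9 kcal/mol.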